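`C[C:5]#[N+:1][O-:4].COC(=O)[C:8]#[C:6]C(F)(F)F`

Start with the ring in which the bonds change: at the saddle point it holds five atoms, C5, N1, O4, C6 and C8. Three of them come from one molecule and two from the other. Here is the step as drawn: `C[C:5]#[N+:1][O-:4].COC(=O)[C:8]#[C:6]C(F)(F)F>>COC(=O)[c:8]1[c:5](C)[n:1][o:4][c:6]1C(F)(F)F`. The step drawn here, read from left to right, is a 1,3-dipolar cycloaddition of a nitrile oxide to an alkyne.

Notes on the left-hand side. The nitrile oxide is a small molecule with three reacting atoms in a chain: C5 is joined to N1 by a triple bond, and N1 is joined to O4 by a single bond. N1 carries the formal plus charge, O4 the formal minus. C5 bears one group, a methyl group, and that is all there is to this partner.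

The alkyne has C8 and C6 joined by the triple bond, and each end bears a group, with the two groups different. C8 bears a methyl ester group, attached through its carbonyl carbon. C6 bears a trifluoromethyl group. There is no hydrogen on either alkyne carbon, and none on any other reacting atom.

Now the bonds. Two bonds form: C5-C8 and O4-C6. The carbon end of the nitrile oxide therefore joins the alkyne carbon with the ester group, and the oxygen end joins the alkyne carbon with the trifluoromethyl group. Nothing breaks as drawn: N1 stays bonded to O4, C5 to N1, and C8 to C6. The right-hand side has no triple bond left, though: C5-N1 and C8-C6 are both ring bonds there.

The product is an isoxazole, a five-membered ring with its nitrogen and oxygen next to each other, and it carries no formal charge. Going round it: O4, N1, C5 with the methyl group, C8 with the ester group, C6 with the trifluoromethyl group, and back to O4. Each of the three ring carbons carries one group, and each group stays on the carbon that held it on the left. The ester-bearing carbon ends up between the other two ring carbons.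

A bond's progress is the share made of its change in Wiberg bond order from end to end of the path; the energies, electronic, in the gas phase, at B3LYP-D3(BJ)/def2-SVP, count from the complex of the two partners. 12.7 kcal/mol is the barrier, -79.7 kcal/mol the reaction energy. The saddle point has C5-C8 at 2.31 Å (bond order 0.22) and O4-C6 at 2.16 Å (bond order 0.24). There the two forming bonds have come 19% of their way on the mean; in its class, 118 steps computed alike, the median is 18% and eight of ten lie between 16% and 20%: this step lies at the upper edge of that span. Cut in two at their median reaction energy, -76.2 kcal/mol, these steps part so: the more downhill half has its saddle points at a median of 17%, the other half at 19%: in this class the bonds have come less far at the saddle points of the more downhill steps; this step is of the more downhill half. Its class beside two others computed alike, in the order of their median reaction energies; each gives that median and the median of how far the bonds have come at the saddle points: this step's class, 118 steps: -76.2 kcal/mol, 18%; a [2+2] cycloaddition of two ketenes to a 4-alkylidene beta-lactone (the diketene type), 251 steps: -30.8 kcal/mol, 33%; a 1,3-shift of a silyl group from nitrogen to oxygen, 46 steps: +9.2 kcal/mol, 51%.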